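Two bonds have to form in `C[C:3](C)=[N+:6]=[N-:1].COC[C:8]#[N:5]>>COC[C:8]1=[N:5][N:1]=[N:6][C:3]1(C)C`: C3-C8 and N1-N5. Nothing breaks outright. C3-N6 drops to a single bond. The triple bond C8-N5 ends up as a double bond in the ring. I see two methyl groups on C3 and a methoxymethyl group on C8. The drawn product ring has five atoms: C3, C8, N5, N1 and N6.

As drawn, from left to right, this step is a 1,3-dipolar cycloaddition of a diazo compound to a cyano group. Partner A is `C[C:3](C)=[N+:6]=[N-:1]`, which bears N1, C3 and N6, and partner B is `COC[C:8]#[N:5]`, which bears N5 and C8.

I write my questions down. How long are the new bonds at the transition state? How far has each bond order moved? Which partner gives electrons? How high is the climb, and where does the step end?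

I start with the geometry. The optimised structure has lengths of 2.05 Å for C3-C8 and 2.30 Å for N1-N5 at the transition state. The saddle point carries a single imaginary frequency of 375i cm-1. The reacting atoms there form a ring of five atoms.

Now I need bond orders. For these, the bond orders are of Wiberg's kind, in the IAO basis and the charges are IAO charges, at B3LYP-D3(BJ)/def2-SVP. The new bonds show a C3-C8 bond order of 0.41 at the transition state and an N1-N5 bond order of 0.27. The bonds already drawn show a C3-N6 bond order of 1.16, a C8-N5 bond order of 2.49 and an N6-N1 bond order of 2.36. I place the step on the path: on average the two forming bonds stand at 34% of their change in bond order. This is an early transition state. The path has a single stage.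

Now the electrons. Partner A has given up 0.21 e of charge at the transition state, and partner B has taken up 0.21 e of charge at the transition state.

Energies come next: energies are given in free energy (harmonic, 1 M) at ωB97M-V/def2-TZVP//B3LYP-D3(BJ)/def2-SVP in the gas phase and a barrier is counted from the separated molecules, unless something else is named. I compare the frontier orbitals. The gap from the HOMO of partner A to the LUMO of partner B at B3LYP-D3(BJ)/def2-SVP, 5.5 eV, is smaller than the gap from the HOMO of partner B to the LUMO of partner A at B3LYP-D3(BJ)/def2-SVP, 7.0 eV.

What does bending each partner cost? The electronic distortion energy of partner B at B3LYP-D3(BJ)/def2-SVP in the gas phase, 11.4 kcal/mol, is smaller than that of partner A, 20.1 kcal/mol. Between the bent partners, the calculation finds an electronic interaction energy of -18.7 kcal/mol between the two distorted partners at the transition state at B3LYP-D3(BJ)/def2-SVP in the gas phase.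

How high is the barrier? The climb comes out as a barrier of 28.3 kcal/mol above the separated molecules, in free energy (harmonic, 1 M) at ωB97M-V/def2-TZVP//B3LYP-D3(BJ)/def2-SVP in the gas phase. The step ends with a -5.5 kcal/mol reaction energy between the separate, relaxed molecules of the two sides, in free energy (harmonic, 1 M) at ωB97M-V/def2-TZVP//B3LYP-D3(BJ)/def2-SVP in the gas phase.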